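`C[C@@H:9]1[C:7](C(F)(F)F)=[CH:8][CH2:2][S:5]1(=O)=O`

On every ring of this series, S5 carries two oxygens and is bonded to two carbons, C2 and C9. C2 is a methylene carbon, and C9 bears a methyl group and a hydrogen. C9 is joined to C7, C7 is double-bonded to C8, and C8 is joined to C2. The trifluoromethyl member is drawn as `C[C@@H]1C(C(F)(F)F)=CCS1(=O)=O`.

Which bonds change? The step of that member is written `C[C@@H:9]1[C:7](C(F)(F)F)=[CH:8][CH2:2][S:5]1(=O)=O>>C/[CH:9]=[C:7](/C(F)(F)F)[CH:8]=[CH2:2].O=[S:5]=O`. C9-S5 and C2-S5 break, and sulfur dioxide leaves. C9-C7 gains double-bond character, C8-C2 rises to a double bond, and C7-C8 drops to a single bond. All four members share this step, and a diene remains.

What differs from member to member? The group on C7 differs. C7 has no bond to S5, and it stands next to C9, one of the two carbons that part from sulfur. The fluoro member `C[C@H:9]1[C:7](F)=[CH:8][CH2:2][S:5]1(=O)=O`, the chloro member `C[C@@H:9]1[C:7](Cl)=[CH:8][CH2:2][S:5]1(=O)=O` and the bromo member `C[C@@H:9]1[C:7](Br)=[CH:8][CH2:2][S:5]1(=O)=O` have a halogen atom bonded directly to C7. The trifluoromethyl member joins its group to C7 through a carbon atom.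

What might that do to the barrier? The forecaster reasoned that a halogen would share a lone pair with the forming pi system. It mistakenly thought that heavier halogens would help more because they hold their electrons more loosely; in fact their lone pairs overlap less well with a carbon pi system, so they are poorer pi donors than fluorine. From that premise the forecaster argued that fluorine would give the weakest help of the three. It reasoned that the trifluoromethyl group would have no lone pair to offer and would draw electron density away from the forming pi system. The forecaster expected that the barrier would rise from the bromo member through the chloro and fluoro members to the trifluoromethyl member.

How high do the barriers stand? Heights need a convention: the level is ωB97M-V/def2-TZVP//B3LYP-D3(BJ)/def2-SVP in the gas phase and the energies are given in electronic energy, unless something else is named; a barrier is counted from the reactant at its lowest located minimum. The blind forecast that the barriers would rise in the order the bromo member, the chloro member, the fluoro member and the trifluoromethyl member does not hold: in rising order of the barrier in electronic energy above the reactant at its lowest located minimum at ωB97M-V/def2-TZVP//B3LYP-D3(BJ)/def2-SVP in the gas phase: the fluoro member, 37.0 kcal/mol; the trifluoromethyl member, 38.1 kcal/mol, and the bromo member, 38.3 kcal/mol, and the chloro member, 38.3 kcal/mol, about the same. Across the four members the calculation spans a range of 1.3 kcal/mol between the lowest and the highest value of the barrier in electronic energy above the reactant at its lowest located minimum at ωB97M-V/def2-TZVP//B3LYP-D3(BJ)/def2-SVP in the gas phase in the series. The geometry functional on its own yields a range of 1.4 kcal/mol between the lowest and the highest value of the barrier in electronic energy above the reactant at its lowest located minimum at B3LYP-D3(BJ)/def2-SVP in the gas phase in the series.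

What does the whole change cost, from ring to diene and sulfur dioxide? In rising order of the reaction energy in electronic energy between the separate, relaxed molecules of the two sides at ωB97M-V/def2-TZVP//B3LYP-D3(BJ)/def2-SVP in the gas phase: the fluoro member, 15.6 kcal/mol; the chloro member, 17.2 kcal/mol, and the bromo member, 17.4 kcal/mol, and the trifluoromethyl member, 17.4 kcal/mol, about the same.

How far has the reaction come at the saddle point? Here the bond orders are of Wiberg's kind, in the IAO basis and the charges are IAO charges, at B3LYP-D3(BJ)/def2-SVP. The transition state is central in all four members. For the group joined through carbon, the two breaking bonds have made 58% of their change in bond order on average at the transition state of the trifluoromethyl member. Among the halogens, the two breaking bonds have made 55% of their change in bond order on average at the transition state of the fluoro member, the two breaking bonds have made 56% of their change in bond order on average at the transition state of the chloro member and the two breaking bonds have made 56% of their change in bond order on average at the transition state of the bromo member.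

How evenly do the bonds change? In rising order of the synchronicity at the transition state: the chloro member, 0.87, and the bromo member, 0.88, and the fluoro member, 0.89, about the same; the trifluoromethyl member, 0.97.

Where does the charge sit? Next to the group that varies, in rising order of the charge on C9 at the transition state: the fluoro member, -0.22 e; the chloro member, -0.19 e, and the bromo member, -0.18 e, about the same; the trifluoromethyl member, -0.15 e. At the methylene end, the calculation shows -0.31 e on C2 at the transition state of the trifluoromethyl member and -0.29 e on C2 at the transition state of the fluoro member. Beside them stand -0.30 e on C2 at the transition state of the chloro member and -0.30 e on C2 at the transition state of the bromo member.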